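The bonds that have to be made and broken carry the atom labels of `CCOC(=O)[C:7]1=[CH:3][C@H:1](C)[N:4]=[N:2][CH2:5]1>>CCOC(=O)[C:7](/[CH:3]=[CH:1]/C)=[CH2:5].[N:4]#[N:2]`. The step drawn here, read from left to right, is a retro-Diels-Alder loss of dinitrogen from a 3,6-dihydropyridazine to a diene. Two bonds break, C1-N4 and C5-N2, and four bonds change between single, double and triple.

The reactant is a six-membered ring that runs through C1, N4, N2, C5, C7 and C3 and back to C1. It has two double bonds, N2-N4 between the two nitrogens and C3-C7 between two of the four ring carbons. C1 is a stereocentre, bearing a methyl group and one hydrogen, and it is bonded to N4 and C3. C5 is a methylene group bonded to N2 and C7. C3 bears one hydrogen. C7 bears the ethyl ester group through the carbonyl carbon, so the ester stands directly on a carbon of the ring double bond.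

C1-N4 and C5-N2 are the two links between the nitrogen pair and the carbons, so breaking both opens the ring and releases N2 and N4 as dinitrogen, the second product. N2-N4 is a double bond in the reactant and a triple bond in that molecule. In the carbon chain, C1-C3 rises to a double bond, C7-C5 rises to a double bond, and C3-C7 drops to a single bond. The new diene thus ends in a methylene group at C5, keeps the ester group on C7, and has lost the stereocentre at C1, whose double bond is drawn trans, with the methyl group and C7 on opposite sides.

Both barriers are electronic energies in the gas phase, counted from the reactant at its lowest located minimum, on geometries from B3LYP-D3(BJ)/def2-SVP. -1.5 kcal/mol: by so much this step's barrier moves from B3LYP-D3(BJ)/def2-SVP, 7.8 kcal/mol, to B3LYP-D3(BJ)/def2-TZVP, 6.3 kcal/mol. Over 326 steps of the class, computed alike, that change has a median of -1.7 kcal/mol; its middle eight tenths run from -2.0 kcal/mol to -1.2 kcal/mol: this step lies inside that span. For a next step of this class computed alike: add the class's median to the barrier at B3LYP-D3(BJ)/def2-SVP and allow for 0.5 kcal/mol: so near the sum came to the barrier at B3LYP-D3(BJ)/def2-TZVP in eight of ten or more of these steps. Tried on this step: 6.1 kcal/mol expected, 6.3 kcal/mol found at B3LYP-D3(BJ)/def2-TZVP: off by 0.2 kcal/mol, inside the allowance.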